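A: Take `O=[C:9]1[CH2:5][CH2:8][C@@H:3]1c1ccccn1`, a four-membered ring ketone. C9 is the carbonyl carbon, with C3 on one side and C5 on the other. C3 carries a hydrogen and a pyridyl group, attached through the ring carbon next to the ring nitrogen. C5 and C8 are methylene groups.

B: Which atoms face each other across the ring?

A: C3 faces C5, and C9 faces C8. The pyridyl group therefore stands on a direct neighbour of the carbonyl carbon.

B: And the step you propose?

A: As drawn: `O=[C:9]1[CH2:5][CH2:8][C@@H:3]1c1ccccn1>>O=[C:9]=[CH2:5].c1ccc([CH:3]=[CH2:8])nc1`.

B: Which bonds are lost?

A: C5-C8 breaks and C3-C9 breaks, and these are opposite sides of the ring. On the two remaining sides, C5-C9 rises to a double bond and C8-C3 rises to a double bond.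

B: Where does each atom end up?

A: C9 keeps its oxygen and stays joined to C5, which gives the ketene `C=C=O`. C3 keeps its hydrogen and the pyridyl group and stays joined to C8, which gives the alkene `C=Cc1ccccn1`.

B: Does any hydrogen change its place?

A: None does: C5 and C8 each bear two hydrogens on both sides of the arrow, and C3 bears one. One molecule goes in and two come out, and no new partner appears at any labelled atom.

B: What about the stereocentre?

A: C3 is drawn as one, with four different groups around it: the hydrogen, the pyridyl group, C8 and C9. The alkene has no stereocentre at all.

B: How high is the pass between these structures?

A: Energies are electronic, at B3LYP-D3(BJ)/def2-SVP; the barrier is counted from the minimum at the reactant end of the path; each number in a solvent rests on single points at the gas-phase geometries and is set against the gas phase; 0.5 kcal/mol or less counts as about the same.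

B: And for the cleavage of C5-C8 and C3-C9?

A: The calculation gives a barrier of 48.4 kcal/mol in the gas phase.

B: In the conductor-like model acetonitrile lowers the barrier by 0.7 kcal/mol and toluene lowers it by 0.4 kcal/mol: the second counts as about the same as in the gas phase.

A: In SMD acetonitrile raises the barrier by 0.6 kcal/mol and toluene raises it by 1.0 kcal/mol.

B: For toluene SMD leaves the barrier 1.4 kcal/mol above the conductor-like model's, the larger of the two gaps between the models.

A: The charges are IAO charges.

B: The labelled atoms are the carbonyl carbon C9, the methylene carbons C5 and C8, and C3, which carries the pyridyl group; at them C5-C8 and C3-C9 break, C5-C9 rises to a double bond and C8-C3 rises to a double bond.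

A: Signs aside, the labelled atoms bear about as much charge at the transition state as at the reactant end of the path.

B: Of every 100 steps computed alike whose labelled atoms bear about as much charge, signs aside, at the transition state, acetonitrile in the conductor-like model lowers the barrier in 46, leaves it about the same in 36 and raises it in 18: this step is one of the 46 with the lower barrier; in SMD acetonitrile raises this step's barrier.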